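Question: how does `CN(C)CC=O` close to `CN1CC(O)C1` in a single step, and what do the saddle point and the barrier look like?

The forecaster thought at once of a carbon-hydrogen bond of the methyl group on nitrogen being added across the aldehyde group. As drawn in `CN(C[CH:6]=[O:3])[CH3:7]>>CN1C[CH:6]([OH:3])[CH2:7]1`, C7-C6 forms, O3-H7 forms and C7-H7 breaks, and the product carries a ring of four atoms with a hydroxyl group on C6. The forecaster pictured the hydrogen passing through a cramped array of C7, H7, O3 and C6. It reasoned that the breaking bond and the forming bond to the moving hydrogen could not both be collinear with that hydrogen. The new carbon-carbon bond was expected to close at an awkward angle as well. The forecaster thought that the nitrogen next to C7 would help somewhat by making that carbon nucleophilic toward C6 (probably a mistake, since an amine nitrogen tends to favour positive charge on the adjacent carbon), but it reasoned that this would not remove the cost of the cyclic arrangement. A high barrier was therefore expected. On geometry, the forecaster reasoned that hydrogen transfer and carbon-carbon bond formation would be coupled, so that C7-C6 should be only partly made at the saddle point. The bond C7-H7 was expected to be stretched, with H7 about midway on its way to O3. The forecaster judged that the small ring in the product would keep the reaction from releasing much energy, so it expected a transition state in the middle of the path.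

Now the computed result, starting with the geometry. At the saddle point the reacting atoms form a ring of four atoms. The optimised structure has a C7-C6 distance of 1.94 Å at the transition state, against a C7-C6 distance of 1.55 Å at the product end of the path. On this carbon-carbon contact, the blind forecast of 2.10 Å for C7-C6 at the transition state was 0.16 Å too long. The bond to the moving hydrogen starts from a C7-H7 distance of 1.10 Å at the reactant end of the path and reaches a C7-H7 distance of 1.51 Å at the transition state. The forecast of 1.40 Å for C7-H7 was 0.11 Å too short, which counts as a hit. On the oxygen side the calculation finds an O3-H7 distance of 1.32 Å. The motion across the saddle point has a single imaginary frequency of 2129i cm-1; C7-H7 makes up 56% of the stretching of the three forming and breaking bonds in the imaginary mode, and O3-H7 makes up 43% of the stretching of the three forming and breaking bonds in the imaginary mode.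

How far have the bonds come? A note on definitions: the bond orders are of Wiberg's kind, in the IAO basis and the charges are IAO charges, at B3LYP-D3(BJ)/def2-SVP. By that count C7-H7 has made 78% of its change in bond order at the transition state, while C7-C6 has made 47% of its change in bond order and O3-H7 has made 30% of its change in bond order. Over all of them, the three forming and breaking bonds have made 52% of their change in bond order on average. Regarding the place of the saddle point on the path, the blind forecast that the transition state would be central holds: the saddle point is central.

What remains is the height. For the energies, unless something else is named, an energy here is an electronic energy at ωB97M-V/def2-TZVP on geometries from B3LYP-D3(BJ)/def2-SVP in the gas phase, and a barrier is counted from the minimum at the reactant end of the path. The ring closure itself comes with a reaction energy in electronic energy between the minima at the two ends of the path at ωB97M-V/def2-TZVP//B3LYP-D3(BJ)/def2-SVP in the gas phase that comes to 10.3 kcal/mol. Reaching the saddle point costs a barrier in electronic energy above the minimum at the reactant end of the path at ωB97M-V/def2-TZVP//B3LYP-D3(BJ)/def2-SVP in the gas phase that comes to 90.0 kcal/mol. Set against this number, the blind forecast of 58.0 kcal/mol for the barrier in electronic energy above the minimum at the reactant end of the path at ωB97M-V/def2-TZVP//B3LYP-D3(BJ)/def2-SVP in the gas phase was 32.0 kcal/mol too low.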